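Look at what you have on the board: `C[C:5]#[N+:8][N-:3]/[C:1](C)=[N:6]/C1CCCC1>>C[c:5]1[n:8][n:3][c:1](C)[n:6]1C1CCCC1`. You see a methyl group on C5, a second methyl group on C1, and a cyclopentyl ring on N6. C5 is triple-bonded to N8, which bears the formal positive charge. Next along the chain comes N3 with the formal negative charge, then a single bond to C1, and C1 is double-bonded to N6.

As drawn, from left to right, this step is a ring closure of an N-imidoyl nitrile imine to a 4H-1,2,4-triazole.

Which bond has to form? C5-N6 forms, so the two ends of the chain meet and C5, N8, N3, C1 and N6 become the atoms of the ring. Now compare the drawings on either side, and you have your questions. How long is the new bond at the saddle point? What has become of C5-N8, C1-N6 and N3-C1 by then? What happens to the charge on the two atoms that meet? And how high is the climb?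

Start with the geometry. The calculation places C5-N6 at 2.49 Å at the transition state, against C5-N6 at 1.38 Å at the product end of the path.

For the bonding, by bond order is meant the Wiberg bond order in the IAO basis, by charge the IAO charge, at B3LYP-D3(BJ)/def2-SVP. How far has the new bond come? C5-N6 has made 11% of its change in bond order at the transition state, and the optimised structure has C5-N6 with a bond order of 0.18. And its neighbours? There you find C5-N8 with a bond order of 2.27, C1-N6 with a bond order of 1.70 and N3-C1 with a bond order of 1.17. Where does that put the saddle point on the way from reactant to product? This is an early transition state.

Now the charges, taken atom by atom. For the carbon end of the new bond, you have 0.08 e on C5 at the reactant end of the path and 0.13 e on C5 at the transition state. For the nitrogen end, you have -0.40 e on N6 at the reactant end of the path and -0.38 e on N6 at the transition state.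

Is there anything to stop at on the way? The path has a single stage. Time for the energies, then: what follows is electronic energy at PBE0-D3(BJ)/def2-SVP on geometries from B3LYP-D3(BJ)/def2-SVP in the gas phase wherever nothing else is named, with each barrier counted from the minimum at the reactant end of the path. Crossing the saddle point costs a 5.1 kcal/mol barrier in electronic energy above the minimum at the reactant end of the path at PBE0-D3(BJ)/def2-SVP//B3LYP-D3(BJ)/def2-SVP in the gas phase. And where does the step end? The ring closure ends with a -60.9 kcal/mol reaction energy in electronic energy between the minima at the two ends of the path at PBE0-D3(BJ)/def2-SVP//B3LYP-D3(BJ)/def2-SVP in the gas phase.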